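A silyl group and an acetal carbon bearing two methoxy groups flank the carbon-carbon double bond in the reaction as drawn: `COC(OC)/[CH:2]=[CH:3]/[CH2:6][SiH3:4]>>COC(OC)[C@H:2]([CH:3]=[CH2:6])[SiH3:4]`. As drawn, from left to right, this step is a 1,3-silyl shift of an allylsilane. Each side shows one open-chain molecule, and neither structure holds a ring. In the reactant, C2 and C3 are the two alkene carbons, each with one hydrogen, and the double bond is drawn E. C2 carries the acetal carbon, whose two methoxy groups and one hydrogen stand one bond away from the reacting atoms. C3 carries C6, a methylene carbon, and C6 carries Si4, the silicon of the silyl group, whose other three substituents are hydrogens. The reacting carbons thus form a chain C2, C3, C6, with Si4 attached at the C6 end. Si4 stands two bonds from C3 and three bonds from C2, and the reactant has no stereocentre. Four bonds change. Si4-C6 breaks and Si4-C2 forms, so the silyl group passes from the methylene carbon to the alkene carbon at the other end of the three-carbon chain. C3-C2 drops to a single bond and C6-C3 rises to a double bond. Silicon keeps its three hydrogens, the acetal carbon stays attached to C2 with both methoxy groups in place, and each of the three chain carbons keeps its hydrogens. New in the product are a terminal vinyl group, made up of C3 and C6, and a stereocentre at C2, which now bears silicon, the vinyl group, the acetal carbon and one hydrogen. Gas phase, electronic energies, barriers from the reactant at its lowest located minimum; the geometries come from B3LYP-D3(BJ)/def2-SVP. This step's barrier reads 48.6 kcal/mol at B3LYP-D3(BJ)/def2-SVP and 47.7 kcal/mol at B3LYP-D3(BJ)/def2-TZVP, a move by -0.9 kcal/mol. Of its class 138 steps are computed alike: for them that move has a median of -1.3 kcal/mol, and eight of ten lie between -1.6 kcal/mol and -0.9 kcal/mol: this step lies at the upper edge of that span. What to allow for on a next step of this class computed alike: 0.4 kcal/mol around the barrier at B3LYP-D3(BJ)/def2-SVP with the class's median added, as in eight of ten or more of these steps. For this step the sum is 47.3 kcal/mol and the barrier at B3LYP-D3(BJ)/def2-TZVP 47.7 kcal/mol: 0.4 kcal/mol apart, within the allowance; without the median added the miss is 0.9 kcal/mol; this step is itself among the 138 steps counted.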